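What happens to the bonds when these two molecules close a ring, and how high is the barrier?

Let us look first at what sits on the reacting atoms in `Fc1ccccc1[C:3]#[N+:9][O-:7].COC[C:8]#[CH:6]>>COC[c:8]1[o:7][n:9][c:3](-c2ccccc2F)[cH:6]1`. C3 carries a phenyl ring with fluorine on the carbon next to the point of attachment, and it is triple-bonded to N9, which bears O7. N9 carries a formal positive charge and O7 a formal negative one. C8 carries the methoxymethyl group, while C6 carries only hydrogen. Those two carbons are joined by the triple bond of the alkyne. As drawn, from left to right, this step is a 1,3-dipolar cycloaddition of a nitrile oxide to an alkyne. Partner A is `[O-:7][N+:9]#[C:3]c1ccccc1F`, which bears C3, O7 and N9, and partner B is `[CH:6]#[C:8]COC`, which bears C6 and C8. Two bonds must form, C3-C6 and O7-C8, so a five-membered ring closes. The ring of the product holds O7, N9, C3, C6 and C8. One convention for what comes: by bond order is meant the Wiberg bond order in the IAO basis, by charge the IAO charge, at B3LYP-D3(BJ)/def2-SVP.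

What should one expect before any calculation? The forecaster reasoned that the terminal carbon C6 would be the more accessible end of the alkyne. It reasoned that the fluorinated aryl group should make C3 somewhat more electrophilic. The forecaster concluded that C3-C6 would be further along than O7-C8 at the transition state. It expected C3-C6 to be clearly the shorter of the two forming bonds. The forecaster judged the methoxymethyl group to be weakly activating, and it expected a barrier typical of unactivated terminal alkynes.

Now to the transition state. How long are the forming bonds there? The optimised structure has lengths of 2.20 Å for C3-C6 and 2.37 Å for O7-C8 at the transition state. The forecast of 2.20 Å for C3-C6 came out exactly right, which counts as a hit. The forecast of 2.62 Å for O7-C8 came out 0.25 Å too long. For comparison, the product end of the path has C3-C6 at 1.44 Å at the product end of the path and O7-C8 at 1.34 Å.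

How far has each new bond come? C3-C6 stands at 22% of its change in bond order at the transition state, and O7-C8 stands at 16% of its change in bond order. The blind forecast that C3-C6 would be further along than O7-C8 at the transition state has the numbers leaning in its favour: they put C3-C6 ahead, though not by enough on every measure for a firm call. The two forming bonds have made 19% of their change in bond order on average at the transition state, and the transition state is early. Inside the partners, the transition state has a bond order of 1.43 for N9-O7 at the transition state, a bond order of 2.08 for C3-N9 and a bond order of 2.60 for C6-C8. Along the path the bonds change in one stage.

How high is the barrier, then? Unless something else is named, an energy here is an electronic energy at ωB97M-V/def2-TZVP on geometries from B3LYP-D3(BJ)/def2-SVP in the gas phase and a barrier is counted from the complex of the two partners. The calculation gives a 17.1 kcal/mol barrier in electronic energy above the complex of the two partners at ωB97M-V/def2-TZVP//B3LYP-D3(BJ)/def2-SVP in the gas phase. The blind forecast of 14.0 kcal/mol for the barrier in electronic energy above the complex of the two partners at ωB97M-V/def2-TZVP//B3LYP-D3(BJ)/def2-SVP in the gas phase came out 3.1 kcal/mol too low.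

What does it cost to bend each partner into shape? The electronic distortion energy of partner B at B3LYP-D3(BJ)/def2-SVP in the gas phase, 5.2 kcal/mol, is smaller than that of partner A, 16.9 kcal/mol. The 16.9 kcal/mol of electronic energy to distort partner A, the 5.2 kcal/mol of electronic energy to distort partner B and the electronic interaction energy of -13.0 kcal/mol between them add up to the barrier of 9.1 kcal/mol in electronic energy above the separated molecules at B3LYP-D3(BJ)/def2-SVP in the gas phase.

Where does the step end? In the calculation the step ends with a reaction energy that comes to -79.9 kcal/mol in electronic energy between the minima at the two ends of the path at ωB97M-V/def2-TZVP//B3LYP-D3(BJ)/def2-SVP in the gas phase.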